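Which bonds must be made and broken in `C/[N+:5]([O-:3])=[CH:8]/c1ccccc1Cl.C[C:6]#[CH:4]>>C[N:5]1[O:3][C:6](C)=[CH:4][C@H:8]1c1ccccc1Cl`, and what barrier does the calculation give for this step? As drawn, from left to right, this step is a 1,3-dipolar cycloaddition of a nitrone to an alkyne.

Two bonds have to be made, C8-C4 and O3-C6, and no bond breaks outright. C8-N5, double in the drawn nitrone, drops to a single bond. C4-C6, triple in the drawn alkyne, drops to a double bond. N5-O3 is drawn as a single bond on both sides of the arrow.

The nitrone carries a formal positive charge on N5 and a formal negative charge on O3. N5 also bears a methyl group, which gives it three neighbours: O3, C8 and the methyl carbon. C8 bears one hydrogen and an aryl ring, a benzene ring with a chlorine atom on the ring carbon next to the one joined to C8. The alkyne is propyne. C4 is its terminal carbon and bears one hydrogen; C6 is its internal carbon and bears a methyl group. The labels fix the pairing: the hydrogen-bearing C4 bonds to C8, and the methyl-bearing C6 bonds to O3. At the saddle point the reacting atoms C8, N5, O3, C6 and C4 form a ring of five atoms.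

The product has no formal charges and holds a new five-membered ring, running N5, O3, C6, C4, C8 and back to N5. C4-C6 is the double bond of that ring, and C6 now bears O3 and its methyl group. C8 now bears C4, N5, its hydrogen and the aryl ring, and it is a stereocentre, drawn as a single configuration.

On geometries from B3LYP-D3(BJ)/def2-SVP throughout: electronic energies in the gas phase, with barriers from the separated molecules. This step's barrier reads 10.7 kcal/mol at B3LYP-D3(BJ)/def2-SVP and 15.5 kcal/mol at B3LYP-D3(BJ)/def2-TZVP, a move by +4.8 kcal/mol. Eight of ten of the 194 steps of its class computed alike show a move between +3.8 kcal/mol and +5.4 kcal/mol, with a median of +4.6 kcal/mol: this step lies inside that span. What to allow for on a next step of this class computed alike: 0.8 kcal/mol around the barrier at B3LYP-D3(BJ)/def2-SVP with the class's median added, as in eight of ten or more of these steps. For this step the sum is 15.3 kcal/mol and the barrier at B3LYP-D3(BJ)/def2-TZVP 15.5 kcal/mol: 0.2 kcal/mol apart, within the allowance.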